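`C[Si](C)(C)[C:1]1=[C:8](Cl)[CH2:7][N:5]=[N:6][CH2:3]1`

The bonds that have to be made and broken here all run among six atoms, C1, C3, C7, C8, N5 and N6, of the reaction `C[Si](C)(C)[C:1]1=[C:8](Cl)[CH2:7][N:5]=[N:6][CH2:3]1>>C[Si](C)(C)[C:1]([C:8](Cl)=[CH2:7])=[CH2:3].[N:5]#[N:6]`. The step drawn here, read from left to right, is a retro-Diels-Alder loss of dinitrogen from a 3,6-dihydropyridazine to a diene.

In the reactant these six atoms are the whole of a six-membered ring. C1 carries a double bond to C8, C8 is joined to the methylene carbon C7, and C7 is joined to N5. N5 carries a double bond to N6, N6 is joined to the methylene carbon C3, and C3 closes the ring back to C1.

Two carbon-nitrogen bonds of that ring are lost. C7-N5 breaks. C3-N6 breaks. The drawn products show no new bond between atoms that stood apart in the reactant, and each remaining change is a change of order between neighbours. C7-C8 rises to a double bond. C1-C3 rises to a double bond. N6-N5 rises to a triple bond, and the two nitrogen atoms leave the ring as dinitrogen. C8-C1 drops to a single bond. The four carbon atoms that remain form an open chain, running C3, C1, C8, C7: this is the diene, with methylene carbons at its two ends.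

The groups at the reacting atoms are plain from the drawing. C1 carries a trimethylsilyl group, bound through silicon, with three methyl groups on the silicon atom. C8 carries a chlorine atom. These two substituents stand on neighbouring ring carbons, one at each end of the C8-C1 bond. C3 and C7 each bear two hydrogen atoms, and N5 and N6 bear no substituent. The silyl-bearing carbon C1 is therefore the neighbour of C3, and the chlorine-bearing carbon C8 is the neighbour of C7. The two carbon-nitrogen bonds that are lost thus have different groups next to them. The bond from C1 to silicon and the bond from C8 to chlorine stand as drawn on both sides of the reaction, and in the diene these groups sit on its two inner carbons.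

How far have C7-N5 and C3-N6 come at the saddle point of this step, on the path from the ring to the diene and dinitrogen?

A bond's progress is the share made of its change in Wiberg bond order from end to end of the path; the energies, electronic, in the gas phase, at B3LYP-D3(BJ)/def2-SVP, count from the minimum at the reactant end of the path. 10.8 kcal/mol is the barrier, -30.7 kcal/mol the reaction energy. The saddle point has C7-N5 at 1.88 Å (bond order 0.55) and C3-N6 at 1.81 Å (bond order 0.59). The 274 steps of its class, computed alike, have a median of 38% for how far the two breaking bonds have come at the saddle point, and eight of ten lie between 35% and 41%; here it is 40% on the mean: this step lies at the upper edge of that span, within a point of its end. Halved at the median of their reaction energies, -31.5 kcal/mol, these steps show a median of 38% at the saddle points of the more downhill half and of 39% in the other half: within a point of each other: in this class the two halves do not part; this step is of the less downhill half. Three classes, computed alike and ordered by their median reaction energies, each with that median and, behind it, the median of how far the bonds have come at its saddle points: this step's own class, 274 steps: -31.5 kcal/mol, 38%; 54 steps of the kind a ring closure of an alpha-diazoimine to a 1,2,3-triazole: -22.4 kcal/mol, 20%; 152 steps of the kind a [1,5]-sigmatropic shift of a silyl group around a cyclopentadiene ring: +1.4 kcal/mol, 51%. Eight of ten or more of the steps of this step's class keep within 3 points of its median; allow for as much on a next step of the class.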